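Start with what the forecaster could see, and what it could not. It had the structures, the list of bonds that change, the level of theory, the medium and the question put to it. It had not one number from the calculation, so everything it said came from the drawing alone, and you are going to stand where it stood. Here is that drawing: `CC[C:8]#[N+:4][O-:7].COC(=O)[C:1](F)=[CH2:9]>>CC[C:8]1=[N:4][O:7][C@:1](F)(C(=O)OC)[CH2:9]1`.

The step drawn here, read from left to right, is a 1,3-dipolar cycloaddition of a nitrile oxide to an alkene. Partner A is `CC[C:8]#[N+:4][O-:7]`, which bears N4, O7 and C8, and partner B is `[CH2:9]=[C:1](F)C(=O)OC`, which bears C1 and C9.

What can you read off the drawing yourself? C8 and C9 join in a new bond, and O7 joins C1 in another. C9-C1 drops to a single bond, and C8-N4 drops to a double bond. A five-membered ring closes, holding C8, N4, O7, C1 and C9. C8 carries the ethyl group, C9 is a bare methylene end, and C1 bears the fluorine and the ester group.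

So what would somebody make of that with no computer at hand? The forecaster reasoned that no bond between heavy atoms would break, so the step should release energy and the transition state should be early. And which end of the alkene should the dipole reach for? The forecaster pictured the ester group polarising the double bond and placing the largest orbital coefficient on C9. It mistook C8 for the nucleophilic end of the dipole, which in a nitrile oxide is the oxygen, and so reasoned that C8-C9 should be the leading contact. O7 would then have to reach for C1. The forecaster thought that the fluorine on C1 would repel the approaching oxygen and keep that distance long. It expected a shorter carbon-carbon distance and a clearly longer carbon-oxygen distance. And the height of the climb? The forecaster judged the dipole reactive and the alkene activated, and it reasoned that the barrier would have to pay for partly undoing the complex of the two partners.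

Keep those points in mind and turn to the calculation. How do you know that you stand on a pass between two minima? The optimised structure has a single imaginary frequency of 418i cm-1.

Take the bond to C9 now. The calculation finds C8-C9 at 2.15 Å at the transition state; the forecast of 2.18 Å for C8-C9 was 0.03 Å too long, which counts as a hit. For scale, you can set beside that C8-C9 at 1.50 Å at the product end of the path. Now the oxygen side. Here the structure has O7-C1 at 2.41 Å at the transition state. The forecast of 2.42 Å for O7-C1 was 0.01 Å too long, which counts as a hit. Its partner figure is O7-C1 at 1.41 Å at the product end of the path.

Lengths are one measure, and you need a second. Bond orders are Wiberg bond orders in the IAO basis and charges are IAO charges, at B3LYP-D3(BJ)/def2-SVP. The two new bonds stand at a bond order of 0.32 for C8-C9 at the transition state and a bond order of 0.17 for O7-C1. C8-C9 has made 32% of its change in bond order, and O7-C1 has made 17% of its change in bond order. On average the two forming bonds stand at 25% of their change in bond order. The blind forecast that the transition state would be early holds: this is an early transition state.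

What does the motion over the pass look like? C8-C9 makes up 75% of the stretching of the two forming bonds in the imaginary mode, and O7-C1 makes up 25% of the stretching of the two forming bonds in the imaginary mode. The bonds already in place carry a bond order of 2.11 for C8-N4 at the transition state, a bond order of 1.56 for C9-C1 and a bond order of 1.41 for N4-O7.

Which way has charge moved by this point? Partner A has given up 0.03 e of charge at the transition state, and partner B has taken up 0.03 e of charge at the transition state. Turn next to the frontier orbitals. The gap from the HOMO of partner A to the LUMO of partner B at B3LYP-D3(BJ)/def2-SVP, 5.3 eV, is smaller than the gap from the HOMO of partner B to the LUMO of partner A at B3LYP-D3(BJ)/def2-SVP, 8.2 eV.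

That leaves the energies. Barriers are counted from the complex of the two partners; unless something else is named they are given in electronic energy, in the gas phase, at PBE0-D3(BJ)/def2-TZVP//B3LYP-D3(BJ)/def2-SVP. The path has a single stage. For the whole step you have a reaction energy in electronic energy between the minima at the two ends of the path at PBE0-D3(BJ)/def2-TZVP//B3LYP-D3(BJ)/def2-SVP in the gas phase that comes to -46.4 kcal/mol. And how high is the pass? The calculation gives a 13.5 kcal/mol barrier in electronic energy above the complex of the two partners at PBE0-D3(BJ)/def2-TZVP//B3LYP-D3(BJ)/def2-SVP in the gas phase. The blind forecast of 13.0 kcal/mol for the barrier in electronic energy above the complex of the two partners at PBE0-D3(BJ)/def2-TZVP//B3LYP-D3(BJ)/def2-SVP in the gas phase was 0.5 kcal/mol too low, which counts as a hit.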